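Let us put the step on the board and read it: `C1CC([C:2]2([N+:5](=[O:9])[O-:3])CC[CH2:1]2)C1>>[O:9]=[N:5][OH:3].C1CC([C:2]2=[CH:1]CC2)C1`. C2 is a quaternary carbon of a cyclobutane ring, and it carries the nitro group through N5 as well as a second cyclobutane ring as a substituent. C1 stands next to C2 in the same ring and carries H1. On the nitro group, O3 has the formal negative charge, N5 has the formal positive charge, and O9 is the double-bonded oxygen. The step drawn here, read from left to right, is a five-centre loss of nitrous acid from a nitroalkane. As drawn, H1-O3 forms, while H1-C1 and C2-N5 break, and C1-C2 rises to a double bond.

How high is the saddle point of this step? When we say "the barrier", which number do we mean? And how far does that number move as we change the kind of energy, the method or the medium?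

We need a convention on the board before any number. The setting, unless another is named: electronic energy, ωB97M-V/def2-TZVP//B3LYP-D3(BJ)/def2-SVP, the gas phase, with a barrier measured from the reactant at its lowest located minimum. There the step has a 49.5 kcal/mol barrier above the reactant at its lowest located minimum, in electronic energy at ωB97M-V/def2-TZVP//B3LYP-D3(BJ)/def2-SVP in the gas phase.

Now we walk from the bare electronic energy through the other kinds. Zero-point energy is the vibrational energy that a molecule keeps even in its lowest quantum state. With that term included, the step has a 44.1 kcal/mol barrier above the reactant at its lowest located minimum, in electronic energy with zero-point energy at ωB97M-V/def2-TZVP//B3LYP-D3(BJ)/def2-SVP in the gas phase. Enthalpy is next, and here we write a 44.5 kcal/mol barrier above the reactant at its lowest located minimum, in enthalpy at ωB97M-V/def2-TZVP//B3LYP-D3(BJ)/def2-SVP in the gas phase. Free energy comes after that, as a 43.3 kcal/mol barrier above the reactant at its lowest located minimum, in free energy (harmonic, 1 atm) at ωB97M-V/def2-TZVP//B3LYP-D3(BJ)/def2-SVP in the gas phase. Changing the standard state, we write a 43.3 kcal/mol barrier above the reactant at its lowest located minimum, in free energy (harmonic, 1 M) at ωB97M-V/def2-TZVP//B3LYP-D3(BJ)/def2-SVP in the gas phase. A different treatment of the low modes gives a 43.5 kcal/mol barrier above the reactant at its lowest located minimum, in free energy (low modes after Grimme, 1 atm) at ωB97M-V/def2-TZVP//B3LYP-D3(BJ)/def2-SVP in the gas phase. With that treatment and the other standard state, we have a 43.5 kcal/mol barrier above the reactant at its lowest located minimum, in free energy (low modes after Grimme, 1 M) at ωB97M-V/def2-TZVP//B3LYP-D3(BJ)/def2-SVP in the gas phase.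

Now we hold the geometries and change the method. In the calculation, one set of structures, the saddle point and the minima on both sides as optimised at B3LYP-D3(BJ)/def2-SVP, gives a barrier in electronic energy above the reactant at its lowest located minimum in the gas phase of 46.9 kcal/mol at B3LYP-D3(BJ)/def2-SVP, 48.4 kcal/mol at B3LYP-D3(BJ)/6-31G(d), 50.6 kcal/mol at M06-2X/6-311+G(d,p), 51.0 kcal/mol at M06-2X/def2-TZVP and 49.5 kcal/mol at ωB97M-V/def2-TZVP. We take the geometries' own method as the reference for each comparison. Against it, going from B3LYP-D3(BJ)/def2-SVP to B3LYP-D3(BJ)/6-31G(d)//B3LYP-D3(BJ)/def2-SVP, in electronic energy in the gas phase, raises the barrier, counted from the reactant at its lowest located minimum, by 1.5 kcal/mol. In the next comparison, going from B3LYP-D3(BJ)/def2-SVP to M06-2X/6-311+G(d,p)//B3LYP-D3(BJ)/def2-SVP, in electronic energy in the gas phase, raises the barrier, counted from the reactant at its lowest located minimum, by 3.7 kcal/mol. And in the third, going from B3LYP-D3(BJ)/def2-SVP to M06-2X/def2-TZVP//B3LYP-D3(BJ)/def2-SVP, in electronic energy in the gas phase, raises the barrier, counted from the reactant at its lowest located minimum, by 4.1 kcal/mol.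

Last comes the medium. At B3LYP-D3(BJ)/def2-SVP, in electronic energy, a conductor-like polarizable continuum model of acetonitrile in place of the gas phase moves the barrier, counted from the reactant at its lowest located minimum, by 0.0 kcal/mol: the two values count as about the same. At B3LYP-D3(BJ)/def2-SVP, in electronic energy, the SMD (solvation model based on density) continuum model of acetonitrile in place of the gas phase moves the barrier, counted from the reactant at its lowest located minimum, by 0.0 kcal/mol: the two values count as about the same. At B3LYP-D3(BJ)/def2-SVP, in electronic energy, a conductor-like polarizable continuum model of toluene in place of the gas phase moves the barrier, counted from the reactant at its lowest located minimum, by 0.1 kcal/mol: the two values count as about the same. At B3LYP-D3(BJ)/def2-SVP, in electronic energy, the SMD (solvation model based on density) continuum model of toluene in place of the gas phase moves the barrier, counted from the reactant at its lowest located minimum, by 0.3 kcal/mol: the two values count as about the same.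

Where does the step lead? The step has a 23.8 kcal/mol reaction energy between the minima at the two ends of the path, in electronic energy at B3LYP-D3(BJ)/def2-SVP in the gas phase. It also has a 20.7 kcal/mol reaction energy between the minima at the two ends of the path, in electronic energy at ωB97M-V/def2-TZVP//B3LYP-D3(BJ)/def2-SVP in the gas phase.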